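Student: How high is the barrier when `CC(=C=O)OC(=O)O` closes to `CC12OC1(O)OC2=O`, and what does the transition state look like?

Let me begin with what a forecaster had in hand when asked this same question. It saw the two drawn structures, the bonds that change, the method and the medium. It saw no energy, no length and no bond order from the calculation.

Here is what the drawings alone say. In the labelled reactant `C[C:5](O[C:1](O)=[O:8])=[C:7]=O`, C5 carries a methyl group and a double bond to C7, and C7 carries a further double bond to an oxygen. A single oxygen atom links C5 to C1. C1 bears a hydroxyl group and a double bond to O8. In the product `C[C:5]12O[C:1]1(O)[O:8][C:7]2=O`, C1-C5 forms and C7-O8 forms. No bond breaks. C5-C7 drops to a single bond, and C1-O8 drops to a single bond. The product has two rings that share one edge. The small one has three members: C5, the linking oxygen and C1. The other has four members: C5, C1, O8 and C7.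

From that picture the forecaster reasoned as follows. It reasoned that a three-membered ring joined to a four-membered lactone ring would be very costly to build. It thought that the stabilisation of both pi systems of the reactant would be given up as well. The forecaster concluded that the step should cost a great deal of energy, and that the transition state should therefore be late. On the lengths, the forecaster argued that the one-atom link would keep C1 and C5 close throughout. It expected the carbon-carbon contact to be the shorter of the two at the transition state, and it expected the carbon-oxygen contact to be slightly longer. The forecaster thought that a product-like geometry would be needed before the rings could close. It therefore expected a very high barrier.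

Now to the calculation, starting with geometry. The reacting atoms C1, C5, C7 and O8 form a ring of four atoms at the saddle point, which has a single imaginary frequency of 595i cm-1, and the path runs in one stage. The optimised saddle point has C1-C5 at 1.77 Å at the transition state, against C1-C5 at 1.47 Å at the product end of the path. For this carbon-carbon distance, the blind forecast of 1.95 Å for C1-C5 at the transition state is 0.18 Å longer than the calculated value. The other new contact is found as C7-O8 at 1.67 Å, and the same bond stands as C7-O8 at 1.39 Å at the product end of the path. The blind forecast of 2.00 Å for C7-O8 at the transition state is 0.33 Å longer than the calculated value. The guess that the carbon-carbon contact would be the shorter of the two does not hold: the carbon-oxygen contact is the shorter.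

Next comes the question of how far along the bonds are. A word on definitions: bond orders are Wiberg bond orders in the IAO basis and charges are IAO charges, at B3LYP-D3(BJ)/def2-SVP. By that measure, C1-C5 has covered 45% of the way to its product bond order at the transition state, and C7-O8 has covered 52% of the way to its product bond order. The other two bonds of the four-atom ring show a bond order of 1.23 for C5-C7 and a bond order of 1.14 for C1-O8. Over both new bonds, the two forming bonds have made 49% of their change in bond order on average, and the computed structure also has a synchronicity of 0.94 at the transition state. As to where the saddle point lies along the path, the blind forecast that the transition state would be late does not hold: this is a central transition state.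

Finally the energies, and here a convention is needed: energies are given in electronic energy at ωB97M-V/def2-TZVP//B3LYP-D3(BJ)/def2-SVP in the gas phase, unless something else is named, and a barrier is counted from the minimum at the reactant end of the path. The product end lies at a reaction energy of 26.6 kcal/mol in electronic energy between the minima at the two ends of the path at ωB97M-V/def2-TZVP//B3LYP-D3(BJ)/def2-SVP in the gas phase. For the climb itself, keeping the structures of the saddle point and of the minima on both sides as B3LYP-D3(BJ)/def2-SVP gave them, the barrier in electronic energy above the minimum at the reactant end of the path in the gas phase is 48.6 kcal/mol at B3LYP-D3(BJ)/def2-SVP, 46.2 kcal/mol at M06-2X/def2-TZVP and 45.5 kcal/mol at ωB97M-V/def2-TZVP. On the height of that climb, the blind forecast of 48.0 kcal/mol for the barrier in electronic energy above the minimum at the reactant end of the path at ωB97M-V/def2-TZVP//B3LYP-D3(BJ)/def2-SVP in the gas phase lies 2.5 kcal/mol over the calculated value.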